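Which bonds have to be made and broken in `C[N-:9][N+:3]#[C:4]C(F)(F)F.CO[CH:6]=[CH2:7]>>CO[C@@H:6]1[C:4](C(F)(F)F)=[N:3][N:9](C)[CH2:7]1`, and how far does the barrier of this step depend on the kind of calculation?

The step drawn here, read from left to right, is a 1,3-dipolar cycloaddition of a nitrile imine to an alkene.

Two bonds have to be made: C4-C6 and N9-C7. No bond is lost outright. C4-N3, a triple bond in the nitrile imine, drops to a double bond, and C6-C7, the double bond of the alkene, drops to a single bond. N9-N3 is drawn as a single bond on both sides of the arrow.

Now look at what sits on these atoms. The reacting chain of the nitrile imine has three atoms: N9, N3 and C4. N9 carries a methyl group and the formal negative charge, N3 carries the formal positive charge, and C4 carries a trifluoromethyl group. The alkene is methyl vinyl ether. Its C6 carries a methoxy group and one hydrogen, and C7 is the methylene end with two hydrogens. As drawn, C4 pairs with the methoxy-bearing C6, and N9 pairs with the methylene end C7. At the saddle point the reacting atoms form a ring of five atoms: C4, C6, C7, N9 and N3.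

The product is a neutral five-membered ring. C4 now bears the trifluoromethyl group and its double bond to N3, C6 is a stereocentre with the methoxy group and a hydrogen, and N9 bears its methyl group and bonds to N3 and C7.

On geometries from B3LYP-D3(BJ)/def2-SVP throughout: electronic energies in the gas phase, with barriers from the separated molecules.

The barrier of this step: 4.6 kcal/mol at B3LYP-D3(BJ)/def2-SVP; 8.9 kcal/mol at B3LYP-D3(BJ)/def2-TZVP; the move, +4.3 kcal/mol.

That move has a median of +2.6 kcal/mol in its class (173 steps computed alike) and runs from +2.1 kcal/mol to +3.9 kcal/mol in eight of ten: this step lies over the upper end of that span.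

A next step of this class computed alike: its barrier at B3LYP-D3(BJ)/def2-SVP plus the class's median, give or take 1.3 kcal/mol, is what to expect at B3LYP-D3(BJ)/def2-TZVP: it held in eight of ten or more of these steps.

For this step the sum is 7.2 kcal/mol and the barrier at B3LYP-D3(BJ)/def2-TZVP 8.9 kcal/mol: 1.7 kcal/mol apart, outside the allowance.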